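Which bonds change when the amino enol meets acetamide in `N[C:8](O)=[CH2:1].C[C:2](=O)[NH2:4]>>C[C:2](=O)[C:8](N)(O)[CH2:1][NH2:4]`, and what barrier does this step have? At C8 of the amino enol sit an amino group and a hydroxyl group, and the methylene end C1 is joined to C8 by the double bond. At C2 of acetamide sit a methyl group, the carbonyl oxygen and the amino nitrogen N4. This step is classed by the bonds that change in it: a carbon-carbon bond forms, a carbon-nitrogen bond forms, a carbon-nitrogen bond breaks and a carbon-carbon double bond becomes a single bond; the other members are steps that start from two molecules, taken from a public data set and computed anew, that share this pattern. The sorting looks at the changing bonds and at which of them share an atom, at nothing beyond in the molecules; the members hold up to 10 non-hydrogen atoms. The alkene contributes the double bond C8-C1, and the amide contributes the single bond C2-N4. The carbonyl carbon C2 attaches to C8, the carbon bearing the amino and hydroxyl groups, and C2-C8 forms. The nitrogen N4 attaches to the methylene end, and N4-C1 forms. C2-N4 breaks, and C8-C1 drops to a single bond. At the saddle point the reacting atoms C2, N4, C1 and C8 form a ring of four atoms. In the product, C8 bears four groups: the amino group, the hydroxyl group, C1 and C2. C1 is a methylene carbon that bears N4 as an amino group, and C2, with its methyl group and carbonyl oxygen, is a ketone carbon. Both barriers count from the separated molecules, at B3LYP-D3(BJ)/def2-SVP in the gas phase, with geometries and harmonic frequencies of that level; in this class two molecules meet at the saddle point. At absolute zero the vibrations still hold energy, the zero-point energy; its change up to the saddle point corrects the electronic barrier. +1.8 kcal/mol: that is the correction of this step, whose barrier is 56.1 kcal/mol in electronic energy and 57.9 kcal/mol with zero-point energy. 210 steps counted for the class: a median correction of +1.1 kcal/mol, four in five between +0.3 kcal/mol and +1.9 kcal/mol; this step's correction lies inside that range. For a further step of the class: its electronic barrier plus 1.1 kcal/mol, margin 0.8 kcal/mol: enough in at least four of five counted steps. 56.1 kcal/mol plus 1.1 kcal/mol makes 57.2 kcal/mol; computed: 57.9 kcal/mol; the gap, 0.7 kcal/mol, lies inside the margin.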